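One position varies in this series: the carbon attached to the aldehyde carbon of the carbonyl partner bears an ethoxy, a methoxycarbonyloxy, a fluoro or a 3-(trifluoromethyl)phenyl group. The four aldehydes are, in that order, `CCOCC=O`, `COC(=O)OCC=O`, `O=CCF` and `O=CCc1cccc(C(F)(F)F)c1`. Their partner is the same throughout, the bromodiene `C=CC(=C)Br`, and the atom labels are shared by all four members, as in the ethoxy member: `Br[C:1]([CH:4]=[CH2:8])=[CH2:9].CCOC[CH:2]=[O:6]>>CCOC[C@@H:2]1[CH2:9][C:1](Br)=[CH:4][CH2:8][O:6]1`.

In each member, the methylene end C9 of the diene joins the carbonyl carbon C2, and the other methylene end C8 joins the carbonyl oxygen O6. Two bonds form, C9-C2 and C8-O6. The reacting atoms form a ring of six atoms at the transition state. As drawn, C2-O6 drops to a single bond, C9-C1 and C4-C8 each drop to a single bond, and C1-C4 gains double-bond character. The varied group stands on the carbon attached to C2, one atom away from the reacting atoms and outside the new ring. The ethoxy and methoxycarbonyloxy groups are attached there through oxygen, the fluoro group through fluorine itself, and the 3-(trifluoromethyl)phenyl group through a ring carbon.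

Two questions are open at this stage: how high the barrier stands for each group, and which other quantity changes along with it. For the energies that answer them, unless the sentence names something else, read every energy as electronic energy at ωB97M-V/def2-TZVP on geometries from B3LYP-D3(BJ)/def2-SVP in the gas phase and every barrier as measured from the separated molecules.

Beginning with the two groups attached through oxygen, the barrier in electronic energy above the separated molecules at ωB97M-V/def2-TZVP//B3LYP-D3(BJ)/def2-SVP in the gas phase for the ethoxy member, 21.1 kcal/mol, is lower than that for the methoxycarbonyloxy member, 22.3 kcal/mol. For the other two groups, the barrier in electronic energy above the separated molecules at ωB97M-V/def2-TZVP//B3LYP-D3(BJ)/def2-SVP in the gas phase for the 3-(trifluoromethyl)phenyl member, 23.2 kcal/mol, is higher than that for the fluoro member, 21.3 kcal/mol. The calculation spans a range of 2.1 kcal/mol between the lowest and the highest value of the barrier in electronic energy above the separated molecules at ωB97M-V/def2-TZVP//B3LYP-D3(BJ)/def2-SVP in the gas phase in the series. Beside this spread stands a range of 2.2 kcal/mol between the lowest and the highest value of the barrier in electronic energy above the separated molecules at B3LYP-D3(BJ)/def2-SVP in the gas phase in the series.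

Does the reaction energy change from member to member along with the barrier? The two groups attached through oxygen come with a reaction energy for the ethoxy member of -29.9 kcal/mol in electronic energy between the separate, relaxed molecules of the two sides at ωB97M-V/def2-TZVP//B3LYP-D3(BJ)/def2-SVP in the gas phase and a reaction energy for the methoxycarbonyloxy member of -29.7 kcal/mol in electronic energy between the separate, relaxed molecules of the two sides at ωB97M-V/def2-TZVP//B3LYP-D3(BJ)/def2-SVP in the gas phase. The other two groups come with a reaction energy for the fluoro member of -31.0 kcal/mol in electronic energy between the separate, relaxed molecules of the two sides at ωB97M-V/def2-TZVP//B3LYP-D3(BJ)/def2-SVP in the gas phase and a reaction energy for the 3-(trifluoromethyl)phenyl member of -30.2 kcal/mol in electronic energy between the separate, relaxed molecules of the two sides at ωB97M-V/def2-TZVP//B3LYP-D3(BJ)/def2-SVP in the gas phase.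

What of the geometry at the saddle point, taking one new bond at a time? In rising order of the length of C9-C2 at the transition state: the ethoxy member, 2.03 Å, and the fluoro member, 2.03 Å, and the methoxycarbonyloxy member, 2.04 Å, about the same; the 3-(trifluoromethyl)phenyl member, 2.08 Å. In rising order of the length of C8-O6 at the transition state: the 3-(trifluoromethyl)phenyl member, 2.01 Å; the ethoxy member, 2.05 Å, and the methoxycarbonyloxy member, 2.06 Å, and the fluoro member, 2.07 Å, about the same.

How far has each new bond come? The bond orders are of Wiberg's kind, in the IAO basis, at B3LYP-D3(BJ)/def2-SVP. Two members attached through different atoms, oxygen and carbon, serve as the case in point. C9-C2 stands at 47% of its change in bond order at the transition state of the ethoxy member, and C8-O6 stands at 35% of its change in bond order. C9-C2 stands at 45% of its change in bond order at the transition state of the 3-(trifluoromethyl)phenyl member, and C8-O6 stands at 36% of its change in bond order.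

Where does the saddle point stand on the path? The transition state is central in all four members.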